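`CC(C)/[CH:3]=[S+:9]/[O-:7].OC[C:5]#[CH:4]`

Five atoms make up the ring in which the bonds change: C3, S9 and O7 from one partner, C4 and C5 from the other. The step as drawn is `CC(C)/[CH:3]=[S+:9]/[O-:7].OC[C:5]#[CH:4]>>CC(C)[C@@H:3]1[S:9][O:7][C:5](CO)=[CH:4]1`. The step drawn here, read from left to right, is a 1,3-dipolar cycloaddition of a sulfine (a thiocarbonyl oxide) to an alkyne. This sulfine has two forms, and this step starts from the one with the larger group on carbon across from the oxygen; its barrier and reaction energy count from that form alone.

Read off the drawing, the sulfine is a chain of three atoms. C3 carries a hydrogen and the isopropyl group and is double-bonded to S9; S9 carries the formal positive charge and is bonded to O7, which carries the formal negative charge. The alkyne is terminal: C4 carries its hydrogen, and C5 carries the hydroxymethyl group. The labels pair the ends of the two partners, C3 with C4 and O7 with C5. Two bonds form, then: C3-C4 and O7-C5. In the drawn product C3, S9, O7, C5 and C4 stand in a ring of five atoms, the formal charges are gone, C3-S9 drops to a single bond, and the triple bond of the alkyne appears as a ring double bond between the two carbons that carried it. The isopropyl group stays on C3, now a stereocentre, and the hydroxymethyl group stays on C5. What the drawing leaves open is how the two new bonds share the path, and how high the path climbs.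

Energies are given in electronic energy at B3LYP-D3(BJ)/def2-SVP in the gas phase and a barrier is counted from the complex of the two partners, unless something else is named. Charges are IAO charges and bond orders are Wiberg bond orders in the IAO basis. Two distances are the ones to follow, C3-C4 and O7-C5, each with its bond order. 2% of the way along the stretch of the path in which the bonds change, the electronic energy at B3LYP-D3(BJ)/def2-SVP in the gas phase lies 7.5 kcal/mol above the complex of the two partners; C3-C4 measures 2.51 Å (bond order 0.08), O7-C5 measures 2.79 Å (0.04).

Where does the transition state lie? The transition state lies at 31% of the stretch of the path in which the bonds change. The climb to that saddle point comes out as a 15.3 kcal/mol barrier above the complex of the two partners, in electronic energy at B3LYP-D3(BJ)/def2-SVP in the gas phase. Beside it stands a 23.7 kcal/mol barrier above the complex of the two partners, in electronic energy at ωB97M-V/def2-TZVP//B3LYP-D3(BJ)/def2-SVP in the gas phase. How far have the two forming bonds come at that saddle point? The two forming bonds have made 31% of their change in bond order at the transition state, on average: by that measure (under 40% early, over 60% late) it is early; where it lies on the way, in per cent of the stretch, is another measure.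

Do the two new bonds change together or one after the other? Along the path O7-C5 lags behind C3-C4. C3-C4 has made half of its change by 34% of the stretch of the path in which the bonds change, and O7-C5 has made half of its change by 64% of that stretch. The path runs in one stage.

The atoms to look at next are O7 and C5. 74% of the way along the stretch of the path in which the bonds change, the electronic energy at B3LYP-D3(BJ)/def2-SVP in the gas phase lies 10.1 kcal/mol below the complex of the two partners; C3-C4 measures 1.56 Å (bond order 0.95), O7-C5 measures 1.93 Å (0.65). From the point at 74% of that stretch the energy has 46.3 kcal/mol yet to fall to the minimum at the product end of the path. The calculation gives a reaction energy that comes to -56.4 kcal/mol between the minima at the two ends of the path, in electronic energy at B3LYP-D3(BJ)/def2-SVP in the gas phase. The def2-SVP basis is too small for the bonds of oxidised sulfur. With the geometries unchanged, a better level, ωB97M-V/def2-TZVP, gives this step a reaction energy of -48.0 kcal/mol.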